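The forecaster had before it only the drawn structures, the list of bonds that change, and the method and medium of the calculation; no energy, no length and no bond order was available to it. The reactant is `C[C:5](=O)[C:2]([NH2:1])=[O:6]`, in which the acetyl carbon C5 is bonded to the amide carbon C2, and C2 carries both the oxygen O6 and the amino nitrogen N1. The product is `C[C:5](=O)[O+:6]=[C-:2][NH2:1]`. Reading one drawing against the other, C5-C2 breaks and C5-O6 forms, so the acetyl group moves from carbon to the neighbouring oxygen. At the saddle point C5, C2 and O6 make up a three-membered ring, with N1 outside it.

From these drawings the forecaster reasoned that the step would cost a great deal of energy, and that it would run against the direction in which such a product should readily collapse. It mistakenly thought the acetyl group would be a poor migrating group, which should raise the barrier; in fact acyl groups generally migrate well in such shifts. It also reasoned that the amino group and the oxygen on C2 would support the product, which should keep the barrier from going further up. The forecaster concluded that the barrier should lie somewhat above the reaction energy. From the expected energy cost it inferred a late transition state. The old carbon-carbon bond should then be largely broken, and the new carbon-oxygen bond was expected to be already rather close to its final length.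

The geometry comes first. For the bond that is being made, the optimised saddle point has a C5-O6 distance of 1.60 Å at the transition state, against a C5-O6 distance of 1.39 Å at the product end of the path. The blind forecast of 1.82 Å for C5-O6 at the transition state is 0.22 Å longer than the calculated value. The bond that is being given up starts from a C5-C2 distance of 1.55 Å at the reactant end of the path, and the saddle point shows a C5-C2 distance of 1.79 Å at the transition state. On this second length, the forecast of 2.00 Å for C5-C2 is 0.21 Å longer than the calculated value. The stationary point carries a single imaginary frequency of 424i cm-1.

How far each bond has come can also be asked of the electronic structure, and a convention is needed for that: by bond order is meant the Wiberg bond order in the IAO basis, by charge the IAO charge, at B3LYP-D3(BJ)/def2-SVP. In these terms the ring holds a C5-O6 bond order of 0.57 at the transition state and a C5-C2 bond order of 0.49. The two forming and breaking bonds have made 51% of their change in bond order on average. As to where the saddle point stands between the two ends, the blind forecast that the transition state would be late does not hold: the transition state is central.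

The energy remains. Throughout, energies are given in electronic energy at ωB97M-V/def2-TZVP//B3LYP-D3(BJ)/def2-SVP in the gas phase, unless something else is named, and a barrier is counted from the minimum at the reactant end of the path. The two minima are separated by a reaction energy of 35.8 kcal/mol in electronic energy between the minima at the two ends of the path at ωB97M-V/def2-TZVP//B3LYP-D3(BJ)/def2-SVP in the gas phase. The calculation finds a 57.2 kcal/mol barrier in electronic energy above the minimum at the reactant end of the path at ωB97M-V/def2-TZVP//B3LYP-D3(BJ)/def2-SVP in the gas phase. For the height of the climb, the blind forecast of 62.0 kcal/mol for the barrier in electronic energy above the minimum at the reactant end of the path at ωB97M-V/def2-TZVP//B3LYP-D3(BJ)/def2-SVP in the gas phase lies 4.8 kcal/mol over the calculated value.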